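`CC[N+:8](=[CH2:1])[C-:4](C#N)[C:5](C1CC1)=[O:6]`

The bonds to settle are C1-O6, N8-C1, C5-O6 and C4-C5 in `CC[N+:8](=[CH2:1])[C-:4](C#N)[C:5](C1CC1)=[O:6]>>CC[N:8]1[CH2:1][O:6][C:5](C2CC2)=[C:4]1C#N`.

As drawn, from left to right, this step is a ring closure of an acyl azomethine ylide to a 4-oxazoline.

What does the reactant hold at its reacting atoms? N8 carries the formal positive charge and an ethyl group, and it is double-bonded to C1, a methylene end. C4, joined to N8, carries the formal negative charge and a cyano group. C5, joined to C4, is the carbonyl carbon: it bears a cyclopropyl group and a double bond to O6.

Which bonds change? C1-O6 forms, and it is the one new bond, joining the methylene end to the carbonyl oxygen. N8-C1 drops to a single bond, C5-O6 drops to a single bond, and C4-C5 rises to a double bond. No bond breaks outright.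

What is new in the product? It has a five-membered ring of N8, C1, O6, C5 and C4, in which C1 now bears both N8 and O6, and N8 and C4 are uncharged.

Gas phase, electronic energies, barriers from the reactant at its lowest located minimum; the geometries come from B3LYP-D3(BJ)/def2-SVP. This step's barrier is 10.0 kcal/mol at B3LYP/def2-SVP and 9.5 kcal/mol at B3LYP-D3(BJ)/def2-SVP: it moves by -0.5 kcal/mol. In its class 55 steps are computed alike, median move -0.1 kcal/mol; the middle eight tenths reach from -0.8 kcal/mol to +0.4 kcal/mol: this step lies inside that span. Little comes from the class's median move, -0.1 kcal/mol, so look to the allowance; for a next step of this class computed alike, add the class's median to its barrier at B3LYP/def2-SVP and allow 0.7 kcal/mol either way for the barrier at B3LYP-D3(BJ)/def2-SVP: no fewer than eight of ten counted steps lay within the allowance. With nothing added this step's barriers at B3LYP/def2-SVP and at B3LYP-D3(BJ)/def2-SVP lie 0.5 kcal/mol apart; after the median is added the sum, 9.9 kcal/mol, stands 0.4 kcal/mol away, within the allowance. This step is not among the 55 steps counted.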